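`[CH:7]#[N+:4][NH-:1].C/[CH:9]=[CH:2]\CO`

Five atoms make up the ring at the saddle point: N1, N4 and C7 from `[CH:7]#[N+:4][NH-:1]`, C2 and C9 from the alkene `C/[CH:9]=[CH:2]\CO`. The three-atom partner has a formal negative charge on N1 and a formal positive charge on N4, with C7 drawn triply bonded to N4. The alkene carries a methyl group on C9 and a hydroxymethyl group on C2. Two bonds form: C7-C2 is a new bond, and N1-C9 is a new bond. C2-C9 drops to a single bond. In the product `C[C@@H:9]1[NH:1][N:4]=[CH:7][C@@H:2]1CO` C7 and N4 are drawn doubly bonded, and the two substituents stand on neighbouring ring carbons.

Note to self on conventions, needed from here on: the level is B3LYP-D3(BJ)/def2-SVP in the gas phase and the energies are given in electronic energy, unless something else is named; a barrier is counted from the separated molecules. The saddle point and the minima on both sides were optimised at that level only; every other level named below is a single point on those structures.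

What I want to keep for later: how high is the barrier, and how does its value differ when another level is put on these same structures? What does the dispersion term contribute?

Dispersion term: at B3LYP-D3(BJ)/def2-SVP, in electronic energy, the D3(BJ) dispersion term lowers the barrier, counted from the separated molecules, by 6.0 kcal/mol.

Same functional name with the other basis set: set against B3LYP-D3(BJ)/def2-SVP, B3LYP-D3(BJ)/def2-TZVP//B3LYP-D3(BJ)/def2-SVP raises the barrier, counted from the separated molecules, by 1.9 kcal/mol, both in electronic energy in the gas phase.

Next level: set against B3LYP-D3(BJ)/def2-SVP, PBE0-D3(BJ)/def2-TZVP//B3LYP-D3(BJ)/def2-SVP moves the barrier, counted from the separated molecules, by 0.8 kcal/mol, which counts as about the same, both in electronic energy in the gas phase.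

The remaining level: set against B3LYP-D3(BJ)/def2-SVP, ωB97X-D/def2-SVP//B3LYP-D3(BJ)/def2-SVP raises the barrier, counted from the separated molecules, by 3.0 kcal/mol, both in electronic energy in the gas phase.

Now the barriers themselves. With the saddle point and the minima on both sides kept as optimised at B3LYP-D3(BJ)/def2-SVP, the barrier in electronic energy above the separated molecules in the gas phase comes to 4.0 kcal/mol at B3LYP-D3(BJ)/def2-SVP, 10.0 kcal/mol at B3LYP/def2-SVP, 5.9 kcal/mol at B3LYP-D3(BJ)/def2-TZVP, 4.8 kcal/mol at PBE0-D3(BJ)/def2-TZVP and 7.0 kcal/mol at ωB97X-D/def2-SVP.

Reaction energies get their own paragraph, same order of levels. For the geometry's own level the calculation finds a -65.2 kcal/mol reaction energy in electronic energy between the separate, relaxed molecules of the two sides at B3LYP-D3(BJ)/def2-SVP in the gas phase. Leaving out the dispersion term gives a -58.7 kcal/mol reaction energy in electronic energy between the separate, relaxed molecules of the two sides at B3LYP/def2-SVP//B3LYP-D3(BJ)/def2-SVP in the gas phase. Then come a -59.1 kcal/mol reaction energy in electronic energy between the separate, relaxed molecules of the two sides at B3LYP-D3(BJ)/def2-TZVP//B3LYP-D3(BJ)/def2-SVP in the gas phase and a -69.8 kcal/mol reaction energy in electronic energy between the separate, relaxed molecules of the two sides at PBE0-D3(BJ)/def2-TZVP//B3LYP-D3(BJ)/def2-SVP in the gas phase. The list closes with a -73.9 kcal/mol reaction energy in electronic energy between the separate, relaxed molecules of the two sides at ωB97X-D/def2-SVP//B3LYP-D3(BJ)/def2-SVP in the gas phase.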